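The case at hand is `[CH:6]#[N+:2][NH-:9].CC[CH:4]=[C:3](C)C>>CC[C@@H:4]1[CH:6]=[N:2][NH:9][C:3]1(C)C`. On one side C6 carries a single hydrogen and is joined to N2, and N2 is joined to N9, which also carries a hydrogen. On the other side the two carbons of the double bond differ in what they bear: C4 has a hydrogen and an ethyl group, whereas C3 has two methyl groups and no hydrogen. As drawn, from left to right, this step is a 1,3-dipolar cycloaddition of a nitrile imine to an alkene. Partner A is `[CH:6]#[N+:2][NH-:9]`, which bears N2, C6 and N9, and partner B is `CC[CH:4]=[C:3](C)C`, which bears C3 and C4. Two bonds form, C6-C4 and N9-C3, while C6-N2 goes from a triple to a double bond and C4-C3 drops to a single bond. The product holds a five-membered ring with two nitrogens side by side and the two methyl groups on one ring carbon.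

What could be foreseen from these drawings alone? The forecaster reasoned that C6 would engage C4 first and most tightly. It thought the lone hydrogen on C6 and the less substituted character of C4 would favour that contact. It argued that the two methyl groups on C3 would push N9 away. The forecaster concluded that C6-C4 should be appreciably shorter than N9-C3 at the transition state, and that C6-C4 should be further along in its change in bond order. The forecaster reasoned that the alkyl groups on the alkene should help the barrier a little, but the methyl groups on C3 should push it up.

The search for the saddle point leads to a structure with a single imaginary frequency of 370i cm-1. The path runs in one stage. At this saddle point the reacting atoms form a ring of five atoms, with C6-C4 at 2.23 Å and N9-C3 at 2.55 Å at the transition state. Concerning the carbon-carbon contact, the forecast of 2.20 Å for C6-C4 was 0.03 Å too short, which counts as a hit. The forecast of 2.45 Å for N9-C3 was 0.10 Å too short, which counts as a hit. For comparison, the path ends with C6-C4 measuring 1.51 Å at the product end of the path and N9-C3 measuring 1.49 Å.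

How far has each bond come? The bond orders are of Wiberg's kind, in the IAO basis and the charges are IAO charges, at B3LYP-D3(BJ)/def2-SVP. In the calculation, the bond order of N9-C3 at the transition state, 0.17, is smaller than that of C6-C4, 0.28, and on average the two forming bonds stand at 23% of their change in bond order at the transition state. The saddle point has a synchronicity of 0.78 at the transition state. Alongside stand C6-N2 with a bond order of 2.07 at the transition state, C4-C3 with a bond order of 1.61 and N2-N9 with a bond order of 1.48. The blind forecast that C6-C4 would be further along than N9-C3 at the transition state has the numbers leaning in its favour: they put C6-C4 ahead, though not by enough on every measure for a firm call. This is an early transition state.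

Which partner gives up charge on the way there? Partner B has given up 0.05 e of charge at the transition state. On the orbital side, the gap from the HOMO of partner B to the LUMO of partner A at B3LYP-D3(BJ)/def2-SVP, 5.7 eV, is smaller than the gap from the HOMO of partner A to the LUMO of partner B at B3LYP-D3(BJ)/def2-SVP, 7.1 eV.

How high is the climb to this structure? The level is ωB97M-V/def2-TZVP//B3LYP-D3(BJ)/def2-SVP in the gas phase, the energies are given in electronic energy and a barrier is counted from the separated molecules, unless something else is named. The calculation arrives at a 9.9 kcal/mol barrier at ωB97M-V/def2-TZVP//B3LYP-D3(BJ)/def2-SVP in the gas phase, in electronic energy, above the separated molecules. The blind forecast of 11.0 kcal/mol for the barrier in electronic energy above the separated molecules at ωB97M-V/def2-TZVP//B3LYP-D3(BJ)/def2-SVP in the gas phase was 1.1 kcal/mol too high, which counts as a hit. What does it cost to bend each partner into shape? The electronic distortion energy of partner A at B3LYP-D3(BJ)/def2-SVP in the gas phase, 12.3 kcal/mol, is larger than that of partner B, 5.3 kcal/mol. Set against these costs stands an electronic interaction energy of -11.4 kcal/mol between the two distorted partners at the transition state at B3LYP-D3(BJ)/def2-SVP in the gas phase. Where does the step end? It ends with a -68.6 kcal/mol reaction energy at ωB97M-V/def2-TZVP//B3LYP-D3(BJ)/def2-SVP in the gas phase, in electronic energy, between the separate, relaxed molecules of the two sides.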